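Which bonds change in `COc1ccc([C:6](=O)[O:1]/[CH:7]=[CH:8]\[CH:9]=[N:4]\C)cc1>>COc1ccc([C:6](=O)[N:4](C)/[CH:9]=[CH:8]\[CH:7]=[O:1])cc1`, what stands at the reacting atoms, and how high is the barrier of this step?

N4-C6 has to be made and O1-C6 has to be broken. As drawn, from left to right, this step is a 1,5-shift of an acyl group from oxygen to nitrogen.

The reactant `C/[N:4]=[CH:9]/[CH:8]=[CH:7]\[O:1][C:6](=O)c1ccc(OC)cc1` is a single neutral molecule with an ester at one end and an imine at the other. C6 is the carbonyl carbon of a para-methoxybenzoyl group: it bears a doubly bonded oxygen, the benzene ring with the methoxy group opposite the point of attachment, and O1. O1 links C6 to a chain of three carbons, C7, C8 and C9, each of which bears one hydrogen. As drawn, C7 and C8 share a double bond, with O1 and C9 cis across it. C8 and C9 share a single bond, and C9 and N4 share a double bond. N4 bears a methyl group as its only other substituent.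

The acyl group travels from O1 to N4 and stays intact, and the bonds of the chain between these two atoms change as well. C9-C8 rises to a double bond and C8-C7 drops to a single bond. C7-O1 rises to a double bond and N4-C9 drops to a single bond.

New in the product `COc1ccc([C:6](=O)[N:4](C)/[CH:9]=[CH:8]\[CH:7]=[O:1])cc1` are an amide at N4, which now bears C6, the methyl group and C9, and an aldehyde at C7, where O1 now bears no other carbon. N4 and C7 stand cis across the new double bond between C8 and C9.

Electronic energies in the gas phase, barriers from the reactant at its lowest located minimum; both levels on geometries from B3LYP-D3(BJ)/def2-SVP. Between B3LYP-D3(BJ)/def2-SVP and B3LYP-D3(BJ)/def2-TZVP this step's barrier moves by +1.2 kcal/mol: from 13.1 kcal/mol to 14.3 kcal/mol. Of its class 96 steps are computed alike: for them that move has a median of +1.9 kcal/mol, and eight of ten lie between +0.8 kcal/mol and +2.5 kcal/mol: this step lies inside that span. For a next step of this class computed alike: add the class's median to the barrier at B3LYP-D3(BJ)/def2-SVP and allow for 1.1 kcal/mol: in eight of ten or more of these steps the sum lay that near the barrier at B3LYP-D3(BJ)/def2-TZVP. This step's own sum, 15.0 kcal/mol, misses its barrier at B3LYP-D3(BJ)/def2-TZVP by 0.7 kcal/mol: within the allowance; taken as it is, the barrier at B3LYP-D3(BJ)/def2-SVP misses that at B3LYP-D3(BJ)/def2-TZVP by 1.2 kcal/mol; this step is one of the 96 steps counted.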